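Propanoyl member: `CCC(=O)c1cccc[c:9]1[O:8]/[C:3](C)=[N:2]/C>>CCC(=O)c1cccc[c:9]1[N:2](C)[C:3](C)=[O:8]`

Formyl member: `C/[N:2]=[C:3](\C)[O:8][c:9]1ccccc1C=O>>C[N:2]([C:3](C)=[O:8])[c:9]1ccccc1C=O`

As drawn, from left to right, either reaction is a Chapman rearrangement.

Single change between the two: a propanoyl group on the benzene ring of the propanoyl member, a formyl group at that same ring position in the formyl member. The rest is drawn alike. Each reactant is an aryl imidate, a benzene ring with two neighbouring substituents. C9 of the ring bears O8, and O8 is bonded to C3. C3 carries a methyl group and a double bond to N2, and N2 has a methyl group of its own. The other substituent is the changed group: a ketone with an ethyl chain in the propanoyl member, an aldehyde in the formyl member. Its carbonyl carbon is attached to the ring carbon next to C9, so the group sits next to a reacting atom, on a neighbour that keeps all its bonds. Both reactions change the same bonds. C9-N2 forms and C9-O8 breaks, which puts the aryl ring on N2. O8-C3 rises to a double bond and C3-N2 drops to a single bond. Each product is a tertiary amide: N2 is bonded to its methyl group, to the ring through C9 and to C3, and C3 is now a carbonyl carbon with O8 and its methyl group. The propanoyl or formyl group stays on the ring beside C9.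

The geometries come from the gas phase for both media; all barriers here are electronic energies from one level, B3LYP-D3(BJ)/def2-SVP; the zero of both barriers is the reactant at its lowest located minimum; a gap is called only where it is larger than 1.0 kcal/mol.

In the gas phase the barrier is 33.7 kcal/mol for the propanoyl member and 31.9 kcal/mol for the formyl member, a gap of 1.8 kcal/mol with the formyl member as the lower.

The propanoyl member comes to a barrier of 33.4 kcal/mol in a conductor-like polarizable continuum model of toluene, the formyl member to one of 31.2 kcal/mol; the formyl member's is the lower by 2.2 kcal/mol.

The barriers move by -0.3 kcal/mol for the propanoyl member and by -0.7 kcal/mol for the formyl member between the gas phase and the conductor-like model of toluene: the gap (the formyl member's barrier less the propanoyl member's) goes from -1.8 kcal/mol to -2.2 kcal/mol and so moves by 0.4 kcal/mol.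

Over 178 counted pairs, made of 132 reactions of this class, the sizes of the moves have these medians: 1.1 kcal/mol for a barrier, 0.4 kcal/mol for a gap; for eight of ten gaps the move is 0.8 kcal/mol or less; the order that is called in the gas phase, in 99 pairs, stands in the conductor-like model of toluene in 85, is turned round in none and is too close to call in 14; this pair is among those counted.

Where a further pair of the class comes in, the gap in the gas phase stands for the gap in the conductor-like model of toluene, give or take 0.8 kcal/mol in eight cases of ten; against a gap's 0.4 kcal/mol, a barrier's own median move is 1.1 kcal/mol: twice as much or more; these numbers are on the change of medium alone, not on how true the continuum model is.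

Here the gap moves by 0.4 kcal/mol, which is within the allowance of 0.8 kcal/mol; the order of the two holds, with the formyl member the lower in the gas phase as in the conductor-like model of toluene.

How often such an estimate holds was counted on some computed cases of the class; for further cases it may hold less often.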